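As drawn, the reactant is an open chain that carries an ethyl group, a secondary hydroxyl group, a methylene group and an aldehyde group; the product is an epoxide with an ethyl group and a hydroxymethyl group on its ring carbons. The labelled reaction is `CC[C@@H]([OH:8])[CH2:9][CH:1]=[O:2]>>CC[C@H]1[O:8][C@@H:9]1[CH2:1][OH:2]`. Three bonds form, C1-H9, O8-C9 and O2-H8, and two bonds break, C9-H9 and O8-H8.

The Wiberg bond orders (IAO basis, at B3LYP-D3(BJ)/def2-SVP) of the bonds that change, each at the reactant end of the path, at the transition state and at the product end: C1-H9 0.01, 0.71, 0.94; O8-C9 0.03, 0.34, 0.92; O2-H8 0.04, 0.29, 0.84; C9-H9 0.93, 0.16, 0.00; O8-H8 0.82, 0.58, 0.03; C1-O2 1.90, 1.22, 1.00.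

C9-H9 joins the methylene carbon to the hydrogen that ends on the aldehyde carbon, and O8-H8 is the bond within the hydroxyl group. In the calculation, among the bonds that form or break the one furthest along at the transition state is C9-H9, which breaks, at 83% of its change in bond order; the one least far along is O8-H8, which breaks, at 30%.

Again reactant end, transition state, product end of the path: the named atoms' IAO charges, at B3LYP-D3(BJ)/def2-SVP, in e: H9 0.14, 0.14, 0.14; C9 -0.31, 0.04, 0.05; O8 -0.55, -0.48, -0.43; H8 0.34, 0.33, 0.34; O2 -0.38, -0.60, -0.54; C1 0.27, 0.03, -0.04.

C1 and O2 are the carbon and the oxygen of the aldehyde group, which the product shows as a hydroxymethyl group. By the computed charges, the two largest shifts toward negative charge among the named atoms on the way to the transition state are C1's and O2's: 0.24 e and 0.22 e.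

C9 is the methylene carbon between the aldehyde group and the carbon that bears the hydroxyl group; in the product it is a carbon of the three-membered ring. For this atom, the largest shift toward positive charge among the named atoms on the way to the transition state is C9's: 0.35 e.

Of the whole shift in charge on the named atoms the larger part lies before the transition state.

Added up over the changing bonds that end at one atom, the Wiberg orders at the reactant end of the path, at the transition state and at the product end come to: C1 (C1-H9 and C1-O2): 1.91, 1.93, 1.94, the same within 0.10 at all three; O2 (O2-H8 and C1-O2): 1.94, 1.51, 1.84, lowest at the transition state; C9 (O8-C9 and C9-H9): 0.96, 0.50, 0.92, lowest at the transition state.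

The reacting atoms form a ring of six atoms at the transition state, which runs from the hydroxyl group over the methylene carbon to the aldehyde group. For this passage the calculation gives a 77.9 kcal/mol barrier in electronic energy above the minimum at the reactant end of the path at ωB97M-V/def2-TZVP//B3LYP-D3(BJ)/def2-SVP in the gas phase.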